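How far along its path does the saddle point of the step below lie, and how does that stand among the steps of its class? The answer starts from the groups on and next to the reacting atoms, read off the reaction as drawn: `O=[N+]([O-])c1cccc(/[CH:9]=[CH:6]\[CH2:3][SiH3:5])c1>>O=[N+]([O-])c1cccc([C@@H:9]([CH:6]=[CH2:3])[SiH3:5])c1`. In the reactant, C3 is a methylene carbon carrying two hydrogens and the silyl group, whose silicon, Si5, bears three hydrogens. C6 carries one hydrogen and stands between C3 and C9. C9 carries one hydrogen and the aromatic ring, a six-membered carbon ring with a nitro group meta to the point of attachment. C6 and C9 share the double bond, drawn cis, with the aromatic ring on C9 and C3 on C6 on the same side of it. The reacting carbons thus form a chain of three, with the silyl group at one terminus and the aromatic ring at the other. The step drawn here, read from left to right, is a 1,3-silyl shift of an allylsilane. One bond forms and one breaks. Si5-C9 forms and Si5-C3 breaks, so the silyl group ends up on the carbon that carries the aromatic ring. Si5 is the atom that moves: its one bond to carbon passes from C3 to C9. C3-C6 rises to a double bond, and C6-C9 drops to a single bond. In the product, C3 is a terminal methylene carbon, still with its two hydrogens, doubly bonded to C6. C9 now carries four different groups: a hydrogen, the silyl group, the aromatic ring and the vinyl group made up of C6 and C3. It is a stereocentre, drawn with one configuration, and the reactant has no stereocentre. C6 and C9 each keep their one hydrogen and Si5 keeps its three, so no bond to hydrogen changes in this step. The aromatic ring and the nitro group appear unchanged on both sides, and the reactant and the product are isomers. At B3LYP-D3(BJ)/def2-SVP in the gas phase: electronic energies, counted from the minimum at the reactant end of the path; a bond's progress is the share made of its change in Wiberg bond order between the path's two ends. 48.0 kcal/mol up to the saddle point, +5.7 kcal/mol from end to end of the path. The saddle point has Si5-C9 at 2.40 Å (bond order 0.21) and Si5-C3 at 2.43 Å (bond order 0.21). 50%: so far, on the mean, the two forming and breaking bonds have come at the saddle point; over 45 steps of the class, computed alike, the median is 52%, and the middle eight tenths run from 50% to 54%: this step lies at the lower edge of that span, within a point of its end. Halved at the median of their reaction energies, +4.2 kcal/mol, these steps show a median of 51% at the saddle points of the less uphill half and of 53% in the other half: in this class the bonds have come less far at the saddle points of the less uphill steps; this step is of the more uphill half. Three classes computed alike, in the order of their median reaction energies, each with that median and with the median of how far the bonds have come at its saddle points: a diimide reduction of an alkyne, 68 steps: -89.5 kcal/mol, 15%; a ring closure of an alpha-diazoimine to a 1,2,3-triazole, 69 steps: -21.5 kcal/mol, 20%; this step's class, 45 steps: +4.2 kcal/mol, 52%. Of every 100 steps of this step's class 0 have the bond in Si5-C9's place further along at the saddle point, 100 the one in Si5-C3's place, and in 0 the two are level or no call can be made; in this step Si5-C3 is the further along. Eight of ten or more of the steps of this step's class keep within 2 points of its median; allow for as much on a next step of the class; less far the less uphill that next step is.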